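`CC[S:1]([CH2:9][CH3:4])=[N:7]S(=O)(=O)c1cccc(Cl)c1`

Two ethyl groups sit on the sulfur S1 of the sulfilimine `CC[S:1]([CH2:9][CH3:4])=[N:7]S(=O)(=O)c1cccc(Cl)c1`, and the same sulfur carries a double bond to the nitrogen N7. N7 bears a sulfonyl group, whose sulfur in turn carries a phenyl group with a chlorine meta to that sulfur. The reaction as drawn, with its reacting atoms labelled, is `CC[S:1]([CH2:9][CH3:4])=[N:7]S(=O)(=O)c1cccc(Cl)c1>>[CH2:4]=[CH2:9].CC[S:1][NH:7]S(=O)(=O)c1cccc(Cl)c1`. The step drawn here, read from left to right, is a syn elimination of a sulfilimine over five centres, the nitrogen taking the beta hydrogen, giving an alkene and a sulfenamide.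

Of the two ethyl groups on S1, one takes part in the reaction: its methylene carbon C9 is attached to S1, and its methyl carbon C4 holds the hydrogen H4. In the reactant, N7 has no hydrogen, and neither S1 nor N7 is drawn with a formal charge. H4 passes from C4 to N7: H4-C4 breaks and H4-N7 forms. C9-S1 breaks as well, and this detaches the two carbons from sulfur as one unit. C4-C9, a single bond in the reactant, rises to a double bond in ethene, `[CH2:4]=[CH2:9]`, where C4 and C9 are both methylene ends. The other product is the sulfenamide `CC[S:1][NH:7]S(=O)(=O)c1cccc(Cl)c1`. In this molecule S1 carries an ethyl group and a single bond to N7, while N7 carries the former H4 and the sulfonyl group. The sulfur-nitrogen bond is drawn double in the reactant and single in the sulfenamide.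

The geometries are those optimised in the gas phase, and a solvent model enters by single-point energies on them; all barriers rest on electronic energies from B3LYP-D3(BJ)/def2-SVP; every barrier is taken from the reactant at its lowest located minimum. This step has a barrier of 23.6 kcal/mol in the gas phase and one of 27.5 kcal/mol in a conductor-like polarizable continuum model of acetonitrile: the change of medium shifts the barrier by +3.9 kcal/mol. With 95 steps of this class counted, the shift of the barrier has +3.5 kcal/mol as its median and +1.3 kcal/mol to +4.6 kcal/mol as the span of eight in ten; this step is one of the counted; it lies within that span. For a further step that belongs to this class, the barrier in the conductor-like model of acetonitrile is estimated as the one in the gas phase plus 3.5 kcal/mol, the margin being 2.2 kcal/mol (so far does the span reach from its median); such a margin leaves the continuum model's own error aside; more than half of the median shift is margin here (2.2 kcal/mol of 3.5 kcal/mol): the direction carries to a further step, the size much less so. For the step at hand, 23.6 kcal/mol plus 3.5 kcal/mol gives 27.1 kcal/mol; in the conductor-like model of acetonitrile the calculation finds 27.5 kcal/mol, and that leaves 0.4 kcal/mol, inside the margin; with nothing added the gap would be 3.9 kcal/mol. B3LYP-D3(BJ)/def2-SVP puts this step's gas-phase barrier too low: on the same geometries ωB97M-V/def2-TZVP gives 35.3 kcal/mol.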